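The forecaster pictured a chain of three nitrogens facing an alkene that bears a methoxy group. The step as drawn is `CC(=O)[N-:8]/[N+:4](C)=[N:5]/C.CO/[CH:3]=[CH:1]/C>>CO[C@@H:3]1[N:5](C)[N:4](C)[N:8](C(C)=O)[C@H:1]1C`.

As drawn, from left to right, this step is a 1,3-dipolar cycloaddition of an azimine to an alkene.

Which atoms are involved? Partner A is `C/[N:5]=[N+:4](\C)[N-:8]C(C)=O`, which bears N4, N5 and N8, and partner B is `C/[CH:1]=[CH:3]/OC`, which bears C1 and C3. N8 carries the acetyl group and the formal negative charge. N4 carries a methyl group and the formal positive charge, and N5 carries a methyl group. On the alkene, C3 bears the methoxy group and C1 a methyl group. The new bonds are N5-C3 and N8-C1. N5-N4 drops to a single bond, and C3-C1 drops to a single bond. The drawn product holds a five-membered ring of three nitrogens and two carbons.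

What would a reader of these structures make of the two new bonds? The forecaster reasoned that the methoxy oxygen would stabilise positive charge developing at C3. It reasoned that the methyl group on C1 would do little to keep N8 away. The forecaster expected N8-C1 to be the shorter of the two forming bonds at the transition state, with N5-C3 as the longer one.

How hard should the step be? The forecaster reasoned that the acetyl group on N8 would lower the filled orbital of partner A and weaken its interaction with partner B. It argued that a reasonably well bound complex would raise the free-energy cost of reaching the transition state. It assumed that the loss of translational and rotational freedom would already be paid in the complex. The forecaster judged the height of the barrier from these points.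

Where on the path should the transition state lie? The forecaster pictured the ring at that point as neither very loose nor nearly closed, and it judged the transition state to be central.

Now the calculation, and first the kind of path it describes. Between the complex and the ring it locates a saddle point with a single imaginary frequency of 398i cm-1. Along the path the bonds change in one stage.

How long are the forming bonds at that saddle point? The optimised structure has N5-C3 at 2.04 Å at the transition state, and the forecast of 2.35 Å for N5-C3 is 0.31 Å longer than the calculated value. The second forming bond stands at N8-C1 at 2.19 Å. The forecast of 2.05 Å for N8-C1 is 0.14 Å shorter than the calculated value and counts as a hit. But the forecast that N8-C1 would be the shorter of the two forming bonds does not hold: N5-C3 is the shorter. For scale, the ring at the close of the path has N5-C3 at 1.45 Å at the product end of the path and N8-C1 at 1.47 Å.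

How far have the bonds come in electronic terms? The bond orders are of Wiberg's kind, in the IAO basis and the charges are IAO charges, at B3LYP-D3(BJ)/def2-SVP. The computed structure has N5-C3 with a bond order of 0.41 at the transition state and N8-C1 with a bond order of 0.34. The two bonds drawn double in the partners show N5-N4 with a bond order of 1.28 and C3-C1 with a bond order of 1.39. N5-C3 has covered 42% of the way to its product bond order, and N8-C1 has covered 35% of the way to its product bond order. On average the two forming bonds stand at 38% of their change in bond order, with a synchronicity of 0.91 at the transition state. As to the position along the path, the blind forecast that the transition state would be central does not hold: the transition state is early.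

How much charge crosses between the two molecules at this point? Partner A has taken up 0.10 e of charge at the transition state, and partner B has given up 0.10 e of charge at the transition state.

The remaining questions concern energy. Unless something else is named, an energy here is a free energy (low modes after Grimme, 1 M) at ωB97M-V/def2-TZVP on geometries from B3LYP-D3(BJ)/def2-SVP in the gas phase, and a barrier is counted from the complex of the two partners.

Which pair of frontier orbitals lies closer? Partner B offers the HOMO of partner B at -6.0 eV at B3LYP-D3(BJ)/def2-SVP, and partner A offers the LUMO of partner A at -1.8 eV at B3LYP-D3(BJ)/def2-SVP. The gap from the HOMO of partner B to the LUMO of partner A at B3LYP-D3(BJ)/def2-SVP, 4.2 eV, is smaller than the gap from the HOMO of partner A to the LUMO of partner B at B3LYP-D3(BJ)/def2-SVP, 7.2 eV.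

What does it cost to bring each molecule into its shape at the saddle point? The electronic distortion energy of partner A at B3LYP-D3(BJ)/def2-SVP in the gas phase, 13.1 kcal/mol, and that of partner B, 13.7 kcal/mol, are about the same. Set against that cost stands an electronic interaction energy of -19.7 kcal/mol between the two distorted partners at the transition state at B3LYP-D3(BJ)/def2-SVP in the gas phase. The 13.1 kcal/mol of electronic energy to distort partner A, the 13.7 kcal/mol of electronic energy to distort partner B and the electronic interaction energy of -19.7 kcal/mol between them add up to the barrier of 7.1 kcal/mol in electronic energy above the separated molecules at B3LYP-D3(BJ)/def2-SVP in the gas phase.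

What lies at the far end of the path? The ring closes with a -26.2 kcal/mol reaction energy in free energy (low modes after Grimme, 1 M) between the minima at the two ends of the path at ωB97M-V/def2-TZVP//B3LYP-D3(BJ)/def2-SVP in the gas phase.

And how high is the step itself? The calculation puts it at a barrier of 25.4 kcal/mol in free energy (low modes after Grimme, 1 M) above the complex of the two partners at ωB97M-V/def2-TZVP//B3LYP-D3(BJ)/def2-SVP in the gas phase. The blind forecast of 22.0 kcal/mol for the barrier in free energy (low modes after Grimme, 1 M) above the complex of the two partners at ωB97M-V/def2-TZVP//B3LYP-D3(BJ)/def2-SVP in the gas phase lies 3.4 kcal/mol under the calculated value.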